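Student: When someone quotes "the barrier" of this step, which number do they mean, given that one saddle point can be quoted in several ways?

Tutor: Start with the drawing: `Cl[Si:7]Cl.COc1cccc([SiH3:8])c1>>COc1cccc([SiH2:8][SiH:7](Cl)Cl)c1`. Si7 has two chlorine atoms as its neighbours and carries no hydrogen. Si8 carries H8, two further hydrogens and a benzene ring, and that ring has a methoxy group meta to the silicon. Three bonds change: Si7-Si8 forms, Si7-H8 forms and Si8-H8 breaks, so H8 moves from one silicon to the other.

The step drawn here, read from left to right, is an insertion of a silylene into the Si-H bond of a hydrosilane.

Now the open questions. How high is the saddle point? How does its number move with the kind of energy, with the level of theory and with the medium?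

To fix the convention, unless the sentence names something else, read every energy as electronic energy at ωB97M-V/def2-TZVP on geometries from B3LYP-D3(BJ)/def2-SVP in the gas phase and every barrier as measured from the separated molecules. On that footing, the step faces a 15.4 kcal/mol barrier above the separated molecules, in electronic energy at ωB97M-V/def2-TZVP//B3LYP-D3(BJ)/def2-SVP in the gas phase.

Go next to the other kinds of energy. With zero-point energy included, the step shows a 15.8 kcal/mol barrier above the separated molecules, in electronic energy with zero-point energy at ωB97M-V/def2-TZVP//B3LYP-D3(BJ)/def2-SVP in the gas phase. Enthalpy gives a 15.4 kcal/mol barrier above the separated molecules, in enthalpy at ωB97M-V/def2-TZVP//B3LYP-D3(BJ)/def2-SVP in the gas phase. Free energy brings a 28.3 kcal/mol barrier above the separated molecules, in free energy (harmonic, 1 atm) at ωB97M-V/def2-TZVP//B3LYP-D3(BJ)/def2-SVP in the gas phase. The treatment of the low modes leads to a 29.2 kcal/mol barrier above the separated molecules, in free energy (low modes after Grimme, 1 atm) at ωB97M-V/def2-TZVP//B3LYP-D3(BJ)/def2-SVP in the gas phase.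

One more choice remains. The standard state of a free energy for dissolved species is the reference concentration at which every species is taken to stand, whatever the real amounts in the mixture. On that concentration scale, the harmonic treatment gives a 26.4 kcal/mol barrier above the separated molecules, in free energy (harmonic, 1 M) at ωB97M-V/def2-TZVP//B3LYP-D3(BJ)/def2-SVP in the gas phase. The low-mode treatment there gives a 27.3 kcal/mol barrier above the separated molecules, in free energy (low modes after Grimme, 1 M) at ωB97M-V/def2-TZVP//B3LYP-D3(BJ)/def2-SVP in the gas phase.

Now hold the structures still and turn to the level of theory. Side by side, keeping the structures of the saddle point and of the minima on both sides as B3LYP-D3(BJ)/def2-SVP gave them, the barrier in electronic energy above the separated molecules in the gas phase is 14.0 kcal/mol at B3LYP-D3(BJ)/def2-SVP, 15.0 kcal/mol at B3LYP-D3(BJ)/6-31G(d), 14.6 kcal/mol at M06-2X/6-311+G(d,p), 14.5 kcal/mol at ωB97X-D/6-311+G(d,p) and 15.4 kcal/mol at ωB97M-V/def2-TZVP. Taking the levels one at a time, in electronic energy in the gas phase, the change from B3LYP-D3(BJ)/def2-SVP to B3LYP-D3(BJ)/6-31G(d)//B3LYP-D3(BJ)/def2-SVP moves the barrier, counted from the separated molecules, by 1.0 kcal/mol: the two values count as about the same. Next, in electronic energy in the gas phase, the change from B3LYP-D3(BJ)/def2-SVP to M06-2X/6-311+G(d,p)//B3LYP-D3(BJ)/def2-SVP moves the barrier, counted from the separated molecules, by 0.6 kcal/mol: the two values count as about the same. Then, in electronic energy in the gas phase, the change from B3LYP-D3(BJ)/def2-SVP to ωB97X-D/6-311+G(d,p)//B3LYP-D3(BJ)/def2-SVP moves the barrier, counted from the separated molecules, by 0.5 kcal/mol: the two values count as about the same.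

The medium comes last, through four continuum models. For the first, the barrier, counted from the separated molecules, moves by 0.4 kcal/mol on the way from the gas phase into a conductor-like polarizable continuum model of acetonitrile, at B3LYP-D3(BJ)/def2-SVP, in electronic energy: the two values count as about the same. For the second, the barrier, counted from the separated molecules, moves by 0.7 kcal/mol on the way from the gas phase into the SMD (solvation model based on density) continuum model of acetonitrile, at B3LYP-D3(BJ)/def2-SVP, in electronic energy: the two values count as about the same. For the third, the barrier, counted from the separated molecules, moves by 0.2 kcal/mol on the way from the gas phase into a conductor-like polarizable continuum model of toluene, at B3LYP-D3(BJ)/def2-SVP, in electronic energy: the two values count as about the same. For the fourth, the barrier, counted from the separated molecules, moves by 0.9 kcal/mol on the way from the gas phase into the SMD (solvation model based on density) continuum model of toluene, at B3LYP-D3(BJ)/def2-SVP, in electronic energy: the two values count as about the same.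

Finally, see where the step leads. The path ends with a -22.1 kcal/mol reaction energy between the minima at the two ends of the path, in electronic energy at B3LYP-D3(BJ)/def2-SVP in the gas phase. The same path shows a -24.2 kcal/mol reaction energy between the minima at the two ends of the path, in electronic energy at ωB97M-V/def2-TZVP//B3LYP-D3(BJ)/def2-SVP in the gas phase.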